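Here is what the forecaster saw, so put it on your board: `COc1ccc(-[c:9]2[n:5][s:4][c:7](=O)[o:3]2)s1>>COc1ccc([C:9]#[N+:5][S-:4])s1.O=[C:7]=[O:3]`. The forecaster thought of the five-membered ring at once, and it expected that ring to come apart. Read the drawing with it. The ring holds C9, N5, S4, C7 and O3, with the thiophene ring on C9 and a carbonyl oxygen on C7. Two ring bonds break, C9-O3 and S4-C7. You can see where the atoms end up: C7 leaves with O3 and the carbonyl oxygen, and C9, N5 and S4 stay on the thiophene ring, with a formal plus on N5 and a formal minus on S4. The step drawn here, read from left to right, is a loss of carbon dioxide from a 1,3,4-oxathiazol-2-one to a nitrile sulfide.

Which of the two breaking bonds should stretch further? The forecaster reasoned that S4-C7 would be the weaker and longer bond, so it expected that bond to be stretched furthest at the transition state. It reasoned that C9-O3 would be a stronger ester-type bond, and it pictured that bond as only moderately elongated. It pictured the sulfur-carbon bond as largely gone by then.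

And how high should the barrier be? The forecaster reasoned that the electron-rich ring on C9 would donate into the polarized transition state, and it expected that help to lower the barrier somewhat. The forecaster argued that the lost stabilization of the heterocycle and the work of stretching two bonds at once would supply the height of the barrier.

Where on the path should the transition state sit? The forecaster reasoned that very stable carbon dioxide would be offset by a high-energy nitrile sulfide, so the transition state should sit in the centre of the path.

Now you open the calculation, and you begin with the energy. For everything that comes, energies are given in electronic energy at ωB97M-V/def2-TZVP//B3LYP-D3(BJ)/def2-SVP in the gas phase, unless something else is named, and a barrier is counted from the minimum at the reactant end of the path. So how high is the climb? The calculation gives a barrier in electronic energy above the minimum at the reactant end of the path at ωB97M-V/def2-TZVP//B3LYP-D3(BJ)/def2-SVP in the gas phase that comes to 40.3 kcal/mol. The blind forecast of 30.0 kcal/mol for the barrier in electronic energy above the minimum at the reactant end of the path at ωB97M-V/def2-TZVP//B3LYP-D3(BJ)/def2-SVP in the gas phase was 10.3 kcal/mol too low. And the balance of the step as a whole? Here you find a 17.8 kcal/mol reaction energy in electronic energy between the minima at the two ends of the path at ωB97M-V/def2-TZVP//B3LYP-D3(BJ)/def2-SVP in the gas phase.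

Next, look at the saddle point itself. It carries a single imaginary frequency of 398i cm-1. What moves in that mode? C9-O3 makes up 65% of the stretching of the two breaking bonds in the imaginary mode, and S4-C7 makes up 35% of the stretching of the two breaking bonds in the imaginary mode.

Now take the two bonds one at a time, starting with the carbon-oxygen bond. The optimised path starts from a C9-O3 distance of 1.37 Å at the reactant end of the path and reaches a C9-O3 distance of 2.05 Å at the transition state. The forecast of 1.90 Å for C9-O3 was 0.15 Å too short, which counts as a hit. Then the sulfur-carbon bond, which goes from an S4-C7 distance of 1.79 Å at the reactant end of the path to an S4-C7 distance of 2.13 Å at the transition state. The forecast of 2.40 Å for S4-C7 was 0.27 Å too long. The guess that S4-C7 would be stretched furthest does not hold: C9-O3 has lengthened more.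

Lengths are one measure, and you want a second one. For what comes now, bond orders are Wiberg bond orders in the IAO basis and charges are IAO charges, at B3LYP-D3(BJ)/def2-SVP. The two breaking bonds show a bond order of 0.27 for C9-O3 at the transition state and a bond order of 0.58 for S4-C7. Elsewhere in the ring you find a bond order of 2.16 for C9-N5 and a bond order of 1.52 for C7-O3.

What do the atoms of the breaking bonds carry? Look at each one at both points. On O3 you read a charge of -0.30 e on O3 at the reactant end of the path and then a charge of -0.44 e on O3 at the transition state. On S4 you read a charge of 0.34 e on S4 at the reactant end of the path and then a charge of 0.13 e on S4 at the transition state.

How far have the bonds come? C9-O3 has made 74% of its change in bond order, and S4-C7 has made 45% of its change in bond order. On average the two breaking bonds stand at 59% of their change in bond order. The step has a synchronicity of 0.75 at the transition state. As for the sequence, along the path S4-C7 lags behind C9-O3, and along the path the bonds change in one stage. That leaves the place of the saddle point on the path. The blind forecast that the transition state would be central holds: this is a central transition state.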